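`C[C:7](=[CH2:3])[C:2](F)=[CH2:5].CC(=O)OC[CH:6]=[O:8]`

Look at the drawing first. The diene carries a methyl group on C7 and a fluorine on C2, and its two ends, C3 and C5, are methylene carbons. The partner is an aldehyde: C6 carries the acetoxymethyl group and is double-bonded to O8. The reaction as drawn is `C[C:7](=[CH2:3])[C:2](F)=[CH2:5].CC(=O)OC[CH:6]=[O:8]>>CC(=O)OC[C@@H:6]1[CH2:3][C:7](C)=[C:2](F)[CH2:5][O:8]1`. As drawn, from left to right, this step is a hetero-Diels-Alder reaction of a diene with a heterodienophile. Two bonds form, C3-C6 and C5-O8. C6-O8 drops to a single bond, C3-C7 and C2-C5 drop to single bonds, and C7-C2 rises to a double bond, so a six-membered ring with one oxygen closes.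

What does it cost to reach the saddle point of this step, and how far does that figure move with the way it is quoted? In the calculation the saddle point is endo, with acetoxymethyl as the reference group. One convention comes first: energies are given in electronic energy at ωB97M-V/def2-TZVP//B3LYP-D3(BJ)/def2-SVP in the gas phase and a barrier is counted from the separated molecules, unless something else is named. On that footing the step needs a barrier of 26.9 kcal/mol at ωB97M-V/def2-TZVP//B3LYP-D3(BJ)/def2-SVP in the gas phase, in electronic energy, above the separated molecules.

Now up the ladder of energy kinds. Zero-point energy brings a barrier of 28.6 kcal/mol at ωB97M-V/def2-TZVP//B3LYP-D3(BJ)/def2-SVP in the gas phase, in electronic energy with zero-point energy, above the separated molecules. Enthalpy gives a barrier of 28.0 kcal/mol at ωB97M-V/def2-TZVP//B3LYP-D3(BJ)/def2-SVP in the gas phase, in enthalpy, above the separated molecules. Free energy with harmonic vibrations comes to a barrier of 41.6 kcal/mol at ωB97M-V/def2-TZVP//B3LYP-D3(BJ)/def2-SVP in the gas phase, in free energy (harmonic, 1 atm), above the separated molecules. Then the soft vibrations get their own handling. The treatment of low modes after Grimme places each vibration's entropy between that of a harmonic oscillator and that of a free rotor, with softer vibrations lying closer to the rotor, while zero-point energy and enthalpy stay harmonic. That treatment yields a barrier of 42.4 kcal/mol at ωB97M-V/def2-TZVP//B3LYP-D3(BJ)/def2-SVP in the gas phase, in free energy (low modes after Grimme, 1 atm), above the separated molecules.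

The standard state is the last switch. On the molar scale the harmonic treatment has a barrier of 39.7 kcal/mol at ωB97M-V/def2-TZVP//B3LYP-D3(BJ)/def2-SVP in the gas phase, in free energy (harmonic, 1 M), above the separated molecules. The low-mode treatment on that scale has a barrier of 40.5 kcal/mol at ωB97M-V/def2-TZVP//B3LYP-D3(BJ)/def2-SVP in the gas phase, in free energy (low modes after Grimme, 1 M), above the separated molecules.

All of these start from the separated molecules. From the other starting point, the step needs a barrier of 28.5 kcal/mol at ωB97M-V/def2-TZVP//B3LYP-D3(BJ)/def2-SVP in the gas phase, in electronic energy, above the complex of the two partners. Free energy on the molar scale, from the same zero, gives a barrier of 32.9 kcal/mol at ωB97M-V/def2-TZVP//B3LYP-D3(BJ)/def2-SVP in the gas phase, in free energy (harmonic, 1 M), above the complex of the two partners.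

How far apart do the two zeros lie? The method used for the geometries can say that directly. Counted from the complex of the two partners the barrier in electronic energy at B3LYP-D3(BJ)/def2-SVP in the gas phase is 3.4 kcal/mol higher than counted from the separated molecules. Keep basis-set superposition in mind: with a double-zeta basis, partners that sit close use each other's basis functions, so the complex and the saddle point both come out a few kcal/mol too low relative to the separated molecules.

Where does the step lead? The step shows a -24.9 kcal/mol reaction energy at ωB97M-V/def2-TZVP//B3LYP-D3(BJ)/def2-SVP in the gas phase, in electronic energy, between the minima at the two ends of the path. The geometry method gives a -24.2 kcal/mol reaction energy at B3LYP-D3(BJ)/def2-SVP in the gas phase, in electronic energy, between the minima at the two ends of the path.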